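Note to self: start from the drawing. In `C[O:8]/[C:3](N)=[CH:2]\[C:7]#N>>C[O:8][C:7]#N.N[C:3]#[CH:2]`, C3 on the left carries an amino group and a methoxy group through O8, and C2 carries one hydrogen and a cyano group through C7. What changes in this step is this: a carbon-oxygen bond forms, a carbon-carbon bond breaks, a carbon-oxygen bond breaks and a carbon-carbon double bond becomes a triple bond; the class of this step holds steps that start from one molecule, taken from a public data set and computed anew, that share one pattern of such changes with it. In the steps of one class the same bonds change and the same ones share an atom; the members have at most 10 non-hydrogen atoms.

All four reacting atoms lie in one chain: O8 is bonded to C3, C3 to C2 by the double bond, and C2 to C7. As drawn, O8 and C7 stand on the same side of the C3-C2 double bond. C7 is the nitrile carbon, with its triple bond to nitrogen. O8 also bears the methyl group, and C3 bears no hydrogen.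

Now the changes, by label. O8-C7 forms, a new bond between the methoxy oxygen and the nitrile carbon. C2-C7 breaks, which takes the cyano group off C2. C3-O8 breaks, which takes the methoxy group off C3. C3-C2 goes from the drawn double bond to a triple bond. At the saddle point the reacting atoms O8, C3, C2 and C7 form a ring of four atoms. Two molecules come out: methyl cyanate, where C7 now bears O8 and its nitrile nitrogen, and ethynamine, where C3 now bears the amino group and the triple bond to C2, and C2 its hydrogen.

Both barriers count from the minimum at the reactant end of the path, at B3LYP-D3(BJ)/def2-SVP, with geometries and harmonic frequencies of that level, as an ideal gas at 298.15 K and 1 atm; in this class one molecule passes through the saddle point. Zero-point energy, thermal enthalpy and entropy all change on the way up; the first two changes, and minus the temperature times the third, make the electronic barrier a free energy of activation. The electronic barrier of this step, 92.5 kcal/mol, becomes 89.5 kcal/mol in free energy: the correction amounts to -3.0 kcal/mol. Among 78 steps of this class the correction runs from -4.5 kcal/mol to -2.0 kcal/mol in four cases of five, with -3.0 kcal/mol as its median; the step told here lies inside that range. With 3.0 kcal/mol taken off, the electronic barrier met the barrier in free energy within 1.5 kcal/mol in at least four of five counted steps; the same serves for a further step of the class. For this step the median correction gives 89.5 kcal/mol, the computed barrier 89.5 kcal/mol: a gap of 0.0 kcal/mol, inside the margin.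

How often such an estimate holds was counted on some computed cases of the class; for further cases it may hold less often.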